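Notes to self on `CC(=O)/[CH:1]=[CH:4]/[CH:7]=[CH2:9].COC(=O)[CH:3]=[O:2]>>COC(=O)[C@@H:3]1[CH2:9][CH:7]=[CH:4][C@H:1](C(C)=O)[O:2]1`. Start with what sits where. The diene `[CH2:9]=[CH:7]/[CH:4]=[CH:1]/C(C)=O` has an acetyl group on C1, while its other end, C9, is a plain methylene. In `COC(=O)[CH:3]=[O:2]` the aldehyde carbon C3 sits right next to a methyl ester group, and O2 is the aldehyde oxygen. Two new bonds are needed: C9-C3 forms and C1-O2 forms. C9-C7 drops to a single bond, C4-C1 drops to a single bond, and C3-O2 drops to a single bond. C7-C4 rises to a double bond. The reacting atoms make a ring of six at the transition state, and the arrangement is endo. The product is `COC(=O)[C@@H]1CC=C[C@H](C(C)=O)O1`.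

How high should the climb be? The forecaster reasoned that the acetyl group drains the diene and makes it a reluctant partner. It reasoned that the ester next to C3 makes the aldehyde strongly electrophilic, so that the pairing should still work. The forecaster argued that the diene must first adopt its s-cis form, and it expected a barrier somewhat above that of an ordinary all-carbon cycloaddition with an activated alkene.

For the reaction energy, the forecaster reasoned that two pi bonds are traded for two sigma bonds, and that this should release energy. Against that, it expected a cost from losing the conjugation of the acetyl group with the diene and from eclipsing in the ring.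

Convention for these notes: energies are given in electronic energy at ωB97M-V/def2-TZVP//B3LYP-D3(BJ)/def2-SVP in the gas phase, unless something else is named, and a barrier is counted from the separated molecules. The calculation gives a 19.3 kcal/mol barrier in electronic energy above the separated molecules at ωB97M-V/def2-TZVP//B3LYP-D3(BJ)/def2-SVP in the gas phase. On the barrier: the blind forecast of 24.0 kcal/mol for the barrier in electronic energy above the separated molecules at ωB97M-V/def2-TZVP//B3LYP-D3(BJ)/def2-SVP in the gas phase came out 4.7 kcal/mol too high. The calculation also gives a reaction energy of -30.7 kcal/mol in electronic energy between the separate, relaxed molecules of the two sides at ωB97M-V/def2-TZVP//B3LYP-D3(BJ)/def2-SVP in the gas phase. On that one: the blind forecast of -21.0 kcal/mol for the reaction energy in electronic energy between the separate, relaxed molecules of the two sides at ωB97M-V/def2-TZVP//B3LYP-D3(BJ)/def2-SVP in the gas phase came out 9.7 kcal/mol too high.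

Now the same saddle point at other levels: on this one geometry the barrier in electronic energy above the separated molecules in the gas phase comes to 14.1 kcal/mol at B3LYP-D3(BJ)/def2-SVP, 14.0 kcal/mol at B3LYP-D3(BJ)/6-31G(d), 18.2 kcal/mol at B3LYP-D3(BJ)/def2-TZVP, 17.9 kcal/mol at M06-2X/6-311+G(d,p) and 19.3 kcal/mol at ωB97M-V/def2-TZVP. Against the geometry's own level, going from B3LYP-D3(BJ)/def2-SVP to B3LYP-D3(BJ)/6-31G(d)//B3LYP-D3(BJ)/def2-SVP, in electronic energy in the gas phase, moves the barrier by 0.1 kcal/mol, which counts as about the same. With the triple-zeta basis, going from B3LYP-D3(BJ)/def2-SVP to B3LYP-D3(BJ)/def2-TZVP//B3LYP-D3(BJ)/def2-SVP, in electronic energy in the gas phase, raises the barrier by 4.2 kcal/mol. With the other functional, going from B3LYP-D3(BJ)/def2-SVP to M06-2X/6-311+G(d,p)//B3LYP-D3(BJ)/def2-SVP, in electronic energy in the gas phase, raises the barrier by 3.8 kcal/mol.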